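`c1coc([C:9]2=[CH:4][CH:7]=[CH:3][C@H:5]2[SiH3:2])c1`

Let us look at what sits where on the board. The ring has five carbons: C3, C5, C9, C4 and C7. C5 is the one saturated ring carbon, and it carries the silyl group and one hydrogen. Its two ring neighbours are C9 and C3. C9 carries the furyl group, joined through the furan carbon next to the ring oxygen, and it has no hydrogen of its own. C3 carries a single hydrogen, and so do C4 and C7.

Written out with the atom labels, the step we want to talk through is `c1coc([C:9]2=[CH:4][CH:7]=[CH:3][C@H:5]2[SiH3:2])c1>>c1coc([C:9]2=[CH:5][C@H:3]([SiH3:2])[CH:7]=[CH:4]2)c1`.

As drawn, from left to right, this step is a [1,5]-sigmatropic shift of a silyl group around a cyclopentadiene ring.

Now we compare the two sides of that arrow, bond by bond. On the left the ring double bonds lie at C4-C9 and C3-C7, with a single bond at C7-C4 between them. On the right the silyl group stands on C3, and the ring double bonds lie at C5-C9 and C7-C4. So Si2-C3 forms and Si2-C5 breaks. C5-C9 rises to a double bond, and C7-C4 rises to a double bond as well. C3-C7 drops to a single bond, and C4-C9 drops to a single bond. C3 is now the saturated ring carbon, and C5 has become a member of the diene. The furyl group stays on C9 on both sides, and the silyl group keeps its three hydrogens.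

What can we say from these drawings alone? From the structures one would expect the silicon to pass from C5 to C3 in one motion. The forecaster reasoned that the stretching of Si2-C5 and the build-up of Si2-C3 would be coupled through one cyclic reorganisation of the electrons. It concluded that the two bonds would change together. The forecaster expected a single stage with one transition state and no intermediate. That transition state should lie near the midpoint of the path. The forecaster pictured the silicon bridging C5 and C3 at that point. The forecaster thought silicon well suited to this migration. It guessed a barrier height from that reasoning.

So what do we watch? Two contacts at silicon carry the story, and each has a length and a bond strength that we can follow from the reactant end toward the product end. We need our conventions on the board for that.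

The level is B3LYP-D3(BJ)/def2-SVP in the gas phase and the energies are given in electronic energy, unless something else is named; a barrier is counted from the minimum at the reactant end of the path. Also, by bond order is meant the Wiberg bond order in the IAO basis.

Where does the transition state lie? The transition state comes at 45% of the stretch of the path in which the bonds change. The thing to look at there is the silicon with its two contacts: 45% into the stretch of the path in which the bonds change, the electronic energy at B3LYP-D3(BJ)/def2-SVP in the gas phase stands at 15.1 kcal/mol above the minimum at the reactant end of the path; Si2-C3 is 2.14 Å long (bond order 0.44), Si2-C5 is 2.15 Å long (0.42). The blind forecast that the transition state would be central holds: judged by how far the bond changes have come, the transition state is central.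

How high is that saddle point? The climb to it comes out as a barrier of 15.1 kcal/mol in electronic energy above the minimum at the reactant end of the path at B3LYP-D3(BJ)/def2-SVP in the gas phase. Beside it we set a barrier of 12.9 kcal/mol in electronic energy above the minimum at the reactant end of the path at ωB97M-V/def2-TZVP//B3LYP-D3(BJ)/def2-SVP in the gas phase. On the height, the blind forecast of 14.0 kcal/mol for the barrier in electronic energy above the minimum at the reactant end of the path at B3LYP-D3(BJ)/def2-SVP in the gas phase lies 1.1 kcal/mol under the calculated value and counts as a hit.

Do the two contacts change together, or one after the other? We can write down where each one stands at its midpoint. Si2-C3 is half changed at 44% of the stretch of the path in which the bonds change. Si2-C5 is half changed at 45% of that stretch. As to the sequence, the blind forecast that the two bonds would change together along the path is left without a verdict here. The forecast that the path would run in one stage holds: along the path the bonds change in one stage.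

We go on along the path and look at the same two contacts at silicon once more. 99% into the stretch of the path in which the bonds change, the electronic energy at B3LYP-D3(BJ)/def2-SVP in the gas phase stands at 4.5 kcal/mol above the minimum at the reactant end of the path; Si2-C3 is 1.94 Å long (bond order 0.77), Si2-C5 is 2.58 Å long (0.07).

Even so, at 99% of that stretch the path is not yet at its end: the energy there lies 3.2 kcal/mol above the minimum at the product end of the path. The calculation gives a reaction energy in electronic energy between the minima at the two ends of the path at B3LYP-D3(BJ)/def2-SVP in the gas phase that comes to 1.3 kcal/mol.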